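`CC(=O)/[CH:9]=[N+:5](/C)[O-:6].CCO[C:8]#[CH:2]`

Which bonds does this step make, and at which atoms, when the two molecules on its left side combine into the one on its right? C9 of the nitrone carries a hydrogen and an acetyl group, N5 carries a methyl group and O6, and in the alkyne C8 carries an ethoxy group while C2 carries a hydrogen. The reaction as drawn is `CC(=O)/[CH:9]=[N+:5](/C)[O-:6].CCO[C:8]#[CH:2]>>CCO[C:8]1=[CH:2][C@H:9](C(C)=O)[N:5](C)[O:6]1`. The step drawn here, read from left to right, is a 1,3-dipolar cycloaddition of a nitrone to an alkyne.

On the left stand two separate molecules: the nitrone, with a double bond C9-N5, a formal positive charge on N5 and a formal negative charge on O6, and the ethoxy alkyne, with a triple bond C2-C8. On the right stands one molecule with no formal charges, built on a five-membered ring of C8, C2, C9, N5 and O6. Two bonds are new: C9-C2 forms, and O6-C8 forms. No pair of atoms bonded on the left stands apart on the right. C9-N5 drops to a single bond, and C2-C8 is a double bond in the product. C8 now bears two oxygens, O6 and the oxygen of the ethoxy group. C9 is drawn as a stereocentre, with its configuration given.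

The two levels differ in how the energy is computed, not in the structures: the geometries are those of B3LYP-D3(BJ)/def2-SVP; a reaction energy is the difference between the separate, relaxed molecules of the two sides; all energies are electronic energies in the gas phase. This step's reaction energy is -58.2 kcal/mol at M06-2X/def2-TZVP and -61.7 kcal/mol at ωB97M-V/def2-TZVP, a shift of -3.5 kcal/mol. For this class (416 counted steps), the shift has its median at -2.8 kcal/mol; -3.7 kcal/mol to -1.9 kcal/mol holds eight of ten; this step, one of those counted, lies inside that span. For a further step in this class, the reaction energy at ωB97M-V/def2-TZVP is estimated as the one at M06-2X/def2-TZVP less 2.8 kcal/mol, with a margin of 0.9 kcal/mol, that span's farthest reach from its median; what the margin covers is the shift's spread among the counted steps, not the error of either level. This step by the rule: -58.2 kcal/mol less 2.8 kcal/mol comes to -61.0 kcal/mol, against -61.7 kcal/mol at ωB97M-V/def2-TZVP, 0.7 kcal/mol away, inside the margin.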